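Which bonds change in this step, and what barrier does it have? The reactant `CO[C:8](=[CH2:9])[O:5][CH2:7][C:6](N(C)C)=[CH2:1]` carries a methoxy group on C8 and a dimethylamino group on C6, and the product is `CO[C:8]([CH2:9][CH2:1][C:6](N(C)C)=[CH2:7])=[O:5]`. In the reactant, C8 also holds the methylene end C9 by a double bond and O5 by a single bond; O5 is joined to the methylene carbon C7, C7 is joined to C6, and C6 holds the methylene end C1 by a double bond. As drawn, from left to right, this step is a Claisen-type [3,3]-sigmatropic rearrangement of an allyl vinyl or allyl aryl ether, sulfide or amine. C9-C1 forms and joins the two methylene ends, and O5-C7 breaks. C8-O5 rises to a double bond and C9-C8 drops to a single bond, which leaves C8 as the carbonyl carbon of a methyl ester. C7-C6 rises to a double bond and C6-C1 drops to a single bond, which leaves C7 as the methylene end on the carbon that bears the dimethylamino group. At the saddle point the reacting atoms form a ring of six atoms, in the chair shape. The structures are the gas-phase ones throughout, and a solvent model is laid on them in single-point calculations; each barrier stands above the reactant at its lowest located minimum; the level is B3LYP-D3(BJ)/def2-SVP throughout, and the kind of energy is electronic. This step's barrier is 24.9 kcal/mol in the gas phase and 24.2 kcal/mol in a conductor-like polarizable continuum model of acetonitrile, and the shift is -0.7 kcal/mol. Taking the 2,229 counted steps of the class together, the median of the shifts is -1.2 kcal/mol, and -2.1 kcal/mol to -0.2 kcal/mol is the span of eight in ten; this step, itself counted, lies within that span. For a further step that belongs to this class, the class's rule gives that step's barrier in the conductor-like model of acetonitrile as the one in the gas phase less 1.2 kcal/mol, in most cases within 1.0 kcal/mol (so far does the span reach from its median); the margin is on the shift alone, not on how true the continuum model is; at 1.0 kcal/mol the margin is over half of the median's 1.2 kcal/mol: the rule says which way the barrier shifts rather than how far. This step's barrier by the rule is 24.9 kcal/mol less 1.2 kcal/mol, which is 23.7 kcal/mol, and the calculation in the conductor-like model of acetonitrile has 24.2 kcal/mol; the gap, 0.5 kcal/mol, lies inside the margin; had nothing been taken off, 0.7 kcal/mol would lie between the two.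

How often such an estimate holds was counted on some computed cases of the class; for further cases it may hold less often.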